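The question is which bonds change in the step `C/[C:3]([C:4](=[O:8])[OH:6])=[C:5](\N)O>>C[C:3](=[C:4]=[O:8])[C:5](N)(O)[OH:6]` and how high its barrier is. C5 carries an amino group and a hydroxyl group and is joined by a double bond to C3, which carries a methyl group and a carboxylic acid group; in that group C4 is the carbon, O8 the carbonyl oxygen and O6 the hydroxyl oxygen. A carbon-oxygen bond forms, a carbon-oxygen bond breaks, a carbon-carbon single bond becomes a double bond and a carbon-carbon double bond becomes a single bond: this step and the other members of its class, steps that start from one molecule, taken from two public data sets and computed anew, share this pattern of bonds. For the class it counts which bonds change and which of them share an atom, nothing else in the molecule; no member has more than 10 non-hydrogen atoms. The reactant is a single open-chain molecule in which C5 and C4 are both bonded to C3 and have no bond to each other. O6 stands on C4 and has no bond to C5. In the step C5-O6 forms and C4-O6 breaks. C3-C5 drops to a single bond, and C3-C4 rises to a double bond. At the saddle point C3, C4, O6 and C5 make up a ring of four atoms, with O8 outside it. The product is a ketene: C4 bears C3 and O8, each by a double bond, and C5 is a saturated carbon bearing the amino group, the original hydroxyl group and O6 as a further hydroxyl group, along with its single bond to C3. B3LYP-D3(BJ)/def2-SVP for energies, geometries and harmonic frequencies alike, an ideal gas at 298.15 K and 1 atm; in this class one molecule passes through the saddle point, and barriers count from the minimum at the reactant end of the path. Three terms lead from the electronic barrier to the free energy of activation: zero-point energy, thermal enthalpy, and minus the temperature times the entropy, each as a change. In electronic energy the barrier is 56.0 kcal/mol, in free energy 54.3 kcal/mol: this step's correction comes to -1.7 kcal/mol. Four in five of 284 counted steps of the class show a correction from -3.3 kcal/mol to -0.7 kcal/mol, median -2.2 kcal/mol; this step's correction lies inside that range. A margin of 1.5 kcal/mol around the electronic barrier less 2.2 kcal/mol took in at least four in five of these steps: keep it for a further step. 56.0 kcal/mol less 2.2 kcal/mol leaves 53.8 kcal/mol; computed: 54.3 kcal/mol; the gap, 0.5 kcal/mol, lies inside the margin.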